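Start at the reactant end of the path, with the open-chain compound as drawn: `[CH2:6]=[C:7]([C:5](=[N+:2]=[N-:9])C(=O)OC)C(OC)OC`. It has no ring. C5 is the diazo carbon, and it also carries the ester group. Bonded to it is C7, which holds a carbon with two methoxy groups on it and is joined by a double bond to C6, a methylene end. On the other side of C5 comes N2, and behind that the terminal nitrogen N9.

Here is the change, with labels on the reacting atoms: `COC(=O)[C:5]([C:7](C(OC)OC)=[CH2:6])=[N+:2]=[N-:9]>>COC(=O)[C:5]1=[C:7](C(OC)OC)[CH2:6][N:9]=[N:2]1`. The step drawn here, read from left to right, is a 1,5-electrocyclisation of a vinyldiazo compound to a 3H-pyrazole.

Reading the drawing from left to right, one bond forms, C6-N9, and it joins the two ends of that chain of atoms. The product on the right has a five-membered ring. Going round it, one meets C5, C7, C6, N9 and N2. C6-C7 drops to a single bond. C7-C5 rises to a double bond, and C5-N2 drops to a single bond. N2-N9 is drawn as a double bond on both sides, so the drawing alone tells me nothing about it. Both nitrogens stay in the molecule as drawn, and the ester group stays on C5.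

That leaves what anyone planning to work with this compound wants to know. How high is the pass between the two ends? Where on the path does its top lie? Is there a stopping place on the way, something one could hope to catch? And does the product end lie above or below the start?

From here on, barriers are counted from the minimum at the reactant end of the path; unless something else is named they are given in electronic energy, in the gas phase, at B3LYP-D3(BJ)/def2-SVP. For the bonds, bond orders are Wiberg bond orders in the IAO basis.

The distance to keep an eye on is the gap between C6 and N9, the two atoms of the new bond. On the climb, 26% into the stretch of the path in which the bonds change, the electronic energy at B3LYP-D3(BJ)/def2-SVP in the gas phase stands at 23.6 kcal/mol above the minimum at the reactant end of the path; C6-N9 is 2.36 Å long (bond order 0.21).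

Now the top of the pass. The calculation puts the step at a barrier in electronic energy above the minimum at the reactant end of the path at B3LYP-D3(BJ)/def2-SVP in the gas phase that comes to 28.5 kcal/mol. Beside it stands a barrier in electronic energy above the minimum at the reactant end of the path at ωB97M-V/def2-TZVP//B3LYP-D3(BJ)/def2-SVP in the gas phase that comes to 29.3 kcal/mol.

Where does that top sit? The transition state comes at 48% of the stretch of the path in which the bonds change. Look at the new bond there. 48% into the stretch of the path in which the bonds change, the electronic energy at B3LYP-D3(BJ)/def2-SVP in the gas phase stands at 28.5 kcal/mol above the minimum at the reactant end of the path; C6-N9 is 2.13 Å long (bond order 0.46). Judged by how far the bond changes have come, the transition state is central. And how far along the stretch must one go for the new bond to reach its midway mark? C6-N9 is half changed at 53% of the stretch of the path in which the bonds change.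

As for a stopping place, the path runs in one stage.

Then look again at C6 and N9. 98% into the stretch of the path in which the bonds change, the electronic energy at B3LYP-D3(BJ)/def2-SVP in the gas phase stands at 4.4 kcal/mol above the minimum at the reactant end of the path; C6-N9 is 1.58 Å long (bond order 0.96). The point at 98% of that stretch is not the path's end: its energy stands 6.4 kcal/mol above the minimum at the product end of the path. The step has a -2.0 kcal/mol reaction energy in electronic energy between the minima at the two ends of the path at B3LYP-D3(BJ)/def2-SVP in the gas phase.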